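In `C[SiH2:7][CH2:8]/[CH:5]=[CH:4]/c1cccc(F)c1>>C[SiH2:7][C@H:4](c1cccc(F)c1)[CH:5]=[CH2:8]`, Si7-C4 forms and Si7-C8 breaks, and the silicon moves from one end of a three-carbon chain to the other. Both of these bonds belong to Si7, and the middle carbon C5 takes part in neither. The starting molecule is a silane: Si7 carries one methyl group and two hydrogens, and its fourth bond goes to the methylene carbon C8. C8 is joined to C5, which has one hydrogen, and C5 is joined by a double bond to C4, with the (E) arrangement as drawn. C4 carries one hydrogen and a phenyl ring, and that ring has a fluorine at a meta position. Along the chain the double bond changes place: C8-C5 rises to a double bond and C5-C4 drops to a single bond. What is new in the product sits at these chain atoms: C4 now bears silicon, hydrogen, the aryl ring and C5, and is a stereocentre drawn in one configuration, while C5 and C8 make up a vinyl group with C8 as its methylene end.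

Of this reaction's class 51 reactions are computed by us and summarised on a card (the numbers of one class's reactions, counted together); each is, as drawn, a 1,3-silyl shift of an allylsilane; without exception they start from an allylsilane with an (E) group at position 3 and one methyl group and two hydrogens on silicon. The level is ωB97M-V/def2-TZVP//B3LYP-D3(BJ)/def2-SVP in the gas phase, the energies are electronic, and a barrier counts from the minimum at the reactant end of the path. The barriers on the card centre on a median of 47.5 kcal/mol and, for eight of ten, stay between 43.3 kcal/mol and 50.6 kcal/mol. For a member left out, the estimate by the others' median lies 2.5 kcal/mol from its calculated barrier on the mean; it comes within two kcal/mol for 53% of the members. Without this reaction in the count the card's median, its estimate, is 47.5 kcal/mol. Calculated, this reaction's barrier is 45.9 kcal/mol. Held against the range that eight in ten of the card's barriers fill, this barrier lies inside it. The estimate stands 1.6 kcal/mol too high, which is smaller than the 2.5 kcal/mol that the card errs by on the mean. At the saddle point, for Si7-C4 eight of ten of the card's reactions have 2.32 Å to 2.39 Å, the card estimates 2.36 Å, and the calculation gives 2.36 Å; for Si7-C8 eight of ten of the card's reactions have 2.34 Å to 2.46 Å, the card estimates 2.41 Å, and the calculation gives 2.44 Å.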